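`CO[C:9]1=[CH:3][CH:1]=[CH:7]C1.N#C[C:4]#[C:6]C#N`

A methoxy group sits on C9 of `CO[C:9]1=[CH:3][CH:1]=[CH:7]C1`, and a cyano group sits on each of C4 and C6 of `N#C[C:4]#[C:6]C#N`. The whole step as drawn is `CO[C:9]1=[CH:3][CH:1]=[CH:7]C1.N#C[C:4]#[C:6]C#N>>CO[C@:9]12C[C@H:7]([CH:1]=[CH:3]1)[C:6](C#N)=[C:4]2C#N`. As drawn, from left to right, this step is a Diels-Alder reaction with an alkyne as the dienophile.

The first molecule is a cyclopentadiene with five carbons in its ring: C9, C3, C1, C7 and an unlabelled methylene carbon that joins C7 back to C9. Its two ring double bonds are C9-C3 and C1-C7, and a single bond, C3-C1, links them. C9 carries the methoxy group and no hydrogen, whereas C3, C1 and C7 each carry one hydrogen. The two ends of the diene thus differ as drawn: C9 bears an oxygen substituent and C7 bears a hydrogen. The second molecule is dicyanoacetylene, a linear chain that is symmetric as drawn, with a nitrogen at each end and the triple bond C4-C6 at its centre.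

Two bonds form: C9-C4 and C7-C6. C9-C3 drops to a single bond, C1-C7 drops to a single bond, and C3-C1 rises to a double bond. C4-C6, a triple bond in the reactant, is a double bond in the product. At the saddle point the reacting atoms C9, C3, C1, C7, C6 and C4 form a ring of six atoms. In the product the methylene carbon bridges C9 and C7, which are both drawn as stereocentres, C9 bearing the methoxy group and C7 its hydrogen, and the new double bond C4-C6 carries the two cyano groups.

On geometries from B3LYP-D3(BJ)/def2-SVP throughout: electronic energies in the gas phase, with barriers from the separated molecules. -0.4 kcal/mol: by so much this step's barrier moves from M06-2X/def2-TZVP, 7.6 kcal/mol, to ωB97M-V/def2-TZVP, 7.2 kcal/mol. Among the 78 steps of its class computed alike the median move is +0.1 kcal/mol; between -0.5 kcal/mol and +0.7 kcal/mol lie eight of ten: this step lies inside that span. The class's median move, +0.1 kcal/mol, is small: what counts on a next step of this class computed alike is the allowance: the barrier at M06-2X/def2-TZVP with the median added came within 0.6 kcal/mol of the barrier at ωB97M-V/def2-TZVP in eight of ten or more of these steps. For this step too the sum came within the allowance: 7.7 kcal/mol, 0.5 kcal/mol from its barrier at ωB97M-V/def2-TZVP.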